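`c12sc(C(=O)NC3CC3)c(c1[n:1]ccn2)-c1ccc(c(c1)Cl)C.C(=C)[CH2:3][Br:2]`

The bonds at issue are N1-C3, which has to be made, and C3-Br2, which has to be broken, in `c12sc(C(=O)NC3CC3)c(c1[n:1]ccn2)-c1ccc(c(c1)Cl)C.C(=C)[CH2:3][Br:2]>>[CH2:3]([n+:1]1c2c(ncc1)sc(c2-c1ccc(c(c1)Cl)C)C(NC1CC1)=O)C=C.[Br-:2]`. The change drawn is an SN2 attack on an alkyl halide by the ring nitrogen of a pyridine-type ring. The substrate holds a six-membered ring with two nitrogens, fused to a five-membered ring with sulfur. Of those two nitrogens, N1 is the one whose fusion-carbon neighbour is bonded to the aryl-bearing ring carbon. C3 is the methylene carbon of the allyl bromide, bonded to Br2 in the reactant and to N1 in the product. In the product N1 bears a formal positive charge, and Br2 stands apart as bromide.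

How high is the saddle point of this step? Does that figure change with the kind of energy quoted? And does it change with the zero chosen?

For the height, gas-phase electronic energy is meant, measured from the separate molecules, unless said otherwise. The origin of both energies and geometries is a neural network potential named OrbMol v2. In the calculation, the step has a 26.7 kcal/mol barrier in electronic energy above the separated molecules. The path was traced from a single starting conformer.

The next kind of energy available here is free energy. The treatment of low modes after Grimme places each vibration's entropy between that of a harmonic oscillator and that of a free rotor, the softer vibrations lying closer to the rotor, while zero-point energy and enthalpy stay harmonic. On that treatment the computed value is a 41.0 kcal/mol barrier in free energy (1 atm, 298 K, low modes treated after Grimme) above the isolated molecules. The barrier from the separate molecules goes up by 14.3 kcal/mol as free energy replaces electronic energy.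

The zero remains to be examined, and the two partners can also be taken as one bound species. The same saddle point then stands at a 34.4 kcal/mol barrier in electronic energy above the two partners' complex. From the complex of both partners the electronic barrier is 7.7 kcal/mol higher than from the separate molecules. The free-energy counterpart is a 35.4 kcal/mol barrier in free energy above the two partners' complex. The potential stands in for ωB97M-V with def2-TZVPD.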